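Start at the reactant end of the path, with the two molecules as drawn: `C[N-:4][N+:7]#[C:3]C(F)(F)F.CCC(=O)[C:8](C)=[CH2:5]>>CCC(=O)[C@@:8]1(C)[N:4](C)[N:7]=[C:3](C(F)(F)F)[CH2:5]1`. In the left-hand molecule, N4 carries a methyl group and a formal negative charge. It is bonded to N7, which carries a formal positive charge. N7 is triply bonded to C3, and C3 carries the trifluoromethyl group. The other molecule is a ketone, with an ethyl group on one side of the carbonyl carbon and C8 on the other. C8 carries a methyl group and is double-bonded to C5, the methylene end.

The step drawn here, read from left to right, is a 1,3-dipolar cycloaddition of a nitrile imine to an alkene.

Two bonds form, C3-C5 and N4-C8, and they close a five-membered ring made of C3, C5, C8, N4 and N7. C5-C8 drops to a single bond, and C3-N7 is drawn triple on the left and double on the right. In the drawn ring, N4 and N7 are neighbours and the methyl group stays on N4. C3 holds the trifluoromethyl group and is bonded to C5, which is the ring's methylene carbon. C8 carries four different groups: the carbonyl group, the methyl group, N4 and C5.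

Now to the calculation. Here the level is B3LYP-D3(BJ)/def2-SVP in the gas phase, energies are told in electronic energy and a barrier is measured from the complex of the two partners, save where something else is named. Bond orders are Wiberg bond orders in the IAO basis. Along the path the bonds change in one stage.

Watch C3 and C5, and N4 and C8: 1% into the stretch of the path in which the bonds change, the electronic energy at B3LYP-D3(BJ)/def2-SVP in the gas phase stands at 3.1 kcal/mol above the complex of the two partners; C3-C5 is 2.66 Å long (bond order 0.08), N4-C8 is 2.79 Å long (0.04).

Where does the transition state lie? The transition state is reached at 25% of the stretch of the path in which the bonds change.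

How far have the two forming bonds come there, going by bond order? The two forming bonds have made 17% of their change in bond order at the transition state, on average: by that measure (under 40% early, over 60% late) it is early; where it lies on the way, in per cent of the stretch, is another measure.

How high is that point? The climb comes out as a barrier of 4.6 kcal/mol at B3LYP-D3(BJ)/def2-SVP in the gas phase, in electronic energy, above the complex of the two partners. Beside it stands a barrier of 8.0 kcal/mol at ωB97M-V/def2-TZVP//B3LYP-D3(BJ)/def2-SVP in the gas phase, in electronic energy, above the complex of the two partners.

At that transition state the reacting atoms form a ring of five atoms, and the carbonyl group on C8 is s-trans: its oxygen lies on the side of its bond to C8 away from the double bond C5-C8.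

Back to C3-C5 and N4-C8: 50% into the stretch of the path in which the bonds change, the electronic energy at B3LYP-D3(BJ)/def2-SVP in the gas phase stands at 3.1 kcal/mol below the complex of the two partners; C3-C5 is 1.93 Å long (bond order 0.65), N4-C8 is 2.35 Å long (0.35).

Note that the point at 50% of that stretch is not the path's end: its energy stands 55.9 kcal/mol above the minimum at the product end of the path. For the whole step the calculation finds a -59.0 kcal/mol reaction energy at B3LYP-D3(BJ)/def2-SVP in the gas phase, in electronic energy, between the minima at the two ends of the path.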